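`CC(C)(C)[C@H:9]1[CH2:3][C:4](C(F)(F)F)=[N:6]1`

One group separates the two structures, and it stands on C9: a tert-butyl group in `CC(C)(C)[C@H:9]1[CH2:3][C:4](C(F)(F)F)=[N:6]1`, a propanoyl group in `CCC(=O)[C@H:9]1[CH2:3][C:4](C(F)(F)F)=[N:6]1`. The rest is the same in both: a four-membered ring of C9, C3, C4 and N6, with a hydrogen on C9, a trifluoromethyl group on C4 and a double bond between C4 and N6.

What happens to that ring? The reaction as drawn for the tert-butyl member is `CC(C)(C)[C@H:9]1[CH2:3][C:4](C(F)(F)F)=[N:6]1>>CC(C)(C)/[CH:9]=[N:6]/[C:4](C(F)(F)F)=[CH2:3]`. C3-C9 breaks and the ring opens. N6-C9 rises to a double bond, C3-C4 rises to a double bond, and C4-N6 drops to a single bond. The propanoyl member opens in the same way, to `[CH2:3]=[C:4](/[N:6]=[CH:9]/C(=O)CC)C(F)(F)F`. The varied group sits directly on a reacting atom: C9 is one end of the bond that breaks, and it ends up doubly bonded to N6.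

Three questions stay open. Does a change on C9 touch the barrier, and in which direction? Does the breaking bond look different at the saddle point? Where does each member's step end?

Take the barrier. Energies are given in electronic energy at ωB97M-V/def2-TZVP//B3LYP-D3(BJ)/def2-SVP in the gas phase, unless something else is named, and a barrier is counted from the reactant at its lowest located minimum. Between the two members, going from the propanoyl member to the tert-butyl member lowers the barrier in electronic energy above the reactant at its lowest located minimum at ωB97M-V/def2-TZVP//B3LYP-D3(BJ)/def2-SVP in the gas phase by 1.6 kcal/mol, from 35.5 kcal/mol to 33.9 kcal/mol.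

Now the transition states, one member beside the other. The propanoyl member has a carbonyl group on C9, and its transition state is s-trans. The bond to ask about is C3-C9, the breaking bond that ends on the atom with the varied group. How long has it become at each saddle point? In the optimised structures, C3-C9 at the transition state of the propanoyl member, 2.11 Å, and that bond at the transition state of the tert-butyl member, 2.11 Å, are about the same.

Where on the path does each saddle point stand? The bond orders are of Wiberg's kind, in the IAO basis, at B3LYP-D3(BJ)/def2-SVP. Along the path, the transition state is central in both members.

The step ends at the open-chain product of each member. How does each product stand against its ring? The reaction energy in electronic energy between the separate, relaxed molecules of the two sides at ωB97M-V/def2-TZVP//B3LYP-D3(BJ)/def2-SVP in the gas phase for the propanoyl member, -4.0 kcal/mol, is higher than that for the tert-butyl member, -5.6 kcal/mol.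

The two barriers can be set side by side once more: the barrier in electronic energy above the reactant at its lowest located minimum at B3LYP-D3(BJ)/def2-SVP in the gas phase for the propanoyl member, 31.7 kcal/mol, and that for the tert-butyl member, 31.0 kcal/mol, are about the same.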